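Two bonds have to break in `COB(OC)[C@H]1C[C@@H:5]2[N:8]=[N:9][C@H:7]1[CH:1]=[N:6]2>>COB(OC)[C@H]1C[CH:5]=[N:6][CH:1]=[CH:7]1.[N:9]#[N:8]`: C7-N9 and N8-C5. The step drawn here, read from left to right, is a retro-Diels-Alder loss of dinitrogen from the bicyclic adduct of an azine and an alkene.

What is the reactant? It is a bicycle with C5 and C7 as its bridgeheads. Three bridges of two atoms each join them. One is N8 and N9, linked by a double bond, with N8 on C5 and N9 on C7. One is C1 and N6, also linked by a double bond, with C1 on C7 and N6 on C5. The third is all carbon: a methylene group on C5 and, on C7, a ring carbon bearing the dimethoxyboryl group.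

What stands on the product side? One product is dinitrogen, built from N8 and N9. The other is a single six-membered ring holding one nitrogen atom, the methylene group and the boron-bearing carbon.

Which bonds are new? Between atoms that were apart in the reactant, none appears. N9-N8 rises to a triple bond. C5-N6 rises to a double bond, and so does C7-C1, while N6-C1 drops to a single bond.

What sits at the reacting atoms? C5, C7 and C1 carry one hydrogen each, and N6 carries none. Boron, on the ring carbon next to C7, also holds two methoxy oxygens.

Reaction energies are differences between the separate, relaxed molecules of the two sides; the geometries come from B3LYP-D3(BJ)/def2-SVP and stay the same at both levels; the energies are electronic, in the gas phase. This step's reaction energy reads -29.4 kcal/mol at B3LYP-D3(BJ)/def2-SVP and -34.8 kcal/mol at B3LYP-D3(BJ)/def2-TZVP: a shift of -5.4 kcal/mol. Over 538 counted steps of this class, the median shift is -5.9 kcal/mol and eight of ten fall between -6.4 kcal/mol and -5.3 kcal/mol; among those counted, this step lies inside that span. With a further step of this class in hand, the estimate of the reaction energy at B3LYP-D3(BJ)/def2-TZVP is the value at B3LYP-D3(BJ)/def2-SVP less 5.9 kcal/mol, allowing 0.6 kcal/mol, as far as that span reaches from the median; it is the shift's spread that the margin measures: how near either level comes to the true value is another matter. Applied to this step, the rule turns -29.4 kcal/mol into -35.3 kcal/mol (less 5.9 kcal/mol), where B3LYP-D3(BJ)/def2-TZVP gives -34.8 kcal/mol, 0.5 kcal/mol away, inside the margin.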